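`CC(C)[C:4]([C:6](C)=[O:7])=[C:5]=[O:1].FC(F)(F)[CH:9]=[O:3]`

On the left, C4 carries an isopropyl group and is joined to two further carbons: the acetyl carbon C6, which bears a methyl group and the oxygen O7, and the ketene carbon C5, which bears the oxygen O1. In the aldehyde, C9 carries a trifluoromethyl group and a hydrogen, and it is double-bonded to O3. The reaction as drawn is `CC(C)[C:4]([C:6](C)=[O:7])=[C:5]=[O:1].FC(F)(F)[CH:9]=[O:3]>>CC(C)[C:4]1=[C:6](C)[O:7][C@@H:9](C(F)(F)F)[O:3][C:5]1=[O:1]`. Two bonds form, O7-C9 and C5-O3. C6-C4 rises to a double bond. O7-C6 drops to a single bond, C4-C5 drops to a single bond and C9-O3 drops to a single bond. The product holds a six-membered ring. The step drawn here, read from left to right, is a [4+2] cycloaddition of an alpha-oxoketene with a carbonyl compound to a 1,3-dioxin-4-one.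

From the structures the forecaster reasoned that C5 would be the most electrophilic site in either partner. The forecaster pictured a lone pair of O3 attacking C5. It reasoned that O7 would pair well with the activated carbon C9. O3 should reach C5 first, and O7 should then swing onto C9 to close the ring. The forecaster argued that a highly reactive ketene meeting an activated aldehyde should ease the demand on the barrier. The transition state should be central because one bond would lead and the other lag. The descent should run in two stages: completion of C5-O3 and then closure of O7-C9.

Energies along the path come next. Unless something else is named, an energy here is an electronic energy at B3LYP-D3(BJ)/def2-SVP in the gas phase, and a barrier is counted from the complex of the two partners. Bond orders are Wiberg bond orders in the IAO basis and charges are IAO charges. The atoms to watch are O7 and C9 on one side, C5 and O3 on the other. 25% into the stretch of the path in which the bonds change, the electronic energy at B3LYP-D3(BJ)/def2-SVP in the gas phase stands at 4.7 kcal/mol above the complex of the two partners; O7-C9 is 2.10 Å long (bond order 0.20), C5-O3 is 2.33 Å long (0.09).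

Where does the transition state lie? The transition state comes at 40% of the stretch of the path in which the bonds change. The calculation finds a barrier in electronic energy above the complex of the two partners at B3LYP-D3(BJ)/def2-SVP in the gas phase that comes to 5.4 kcal/mol. Beside it stands a barrier in electronic energy above the complex of the two partners at ωB97M-V/def2-TZVP//B3LYP-D3(BJ)/def2-SVP in the gas phase that comes to 8.7 kcal/mol. Now the height of the climb. The blind forecast of 11.0 kcal/mol for the barrier in electronic energy above the complex of the two partners at B3LYP-D3(BJ)/def2-SVP in the gas phase was 5.6 kcal/mol too high. The blind forecast that the transition state would be central does not hold: judged by how far the bond changes have come, the transition state is early.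

In what sequence do the two new bonds change? The forecast that C5-O3 would change before O7-C9 along the path has the numbers leaning against it: they put O7-C9 ahead, though not by enough on every measure for a firm call. Each new bond has its own midpoint on the path. O7-C9 reaches half of its change at 57% of the stretch of the path in which the bonds change; C5-O3 reaches half of its change at 65% of that stretch. And the course of the bond changes as a whole? The blind forecast that the path would run in two stages does not hold: along the path the bonds change in one stage.

The same two bonds, O7-C9 and C5-O3, come up once more. 99% into the stretch of the path in which the bonds change, the electronic energy at B3LYP-D3(BJ)/def2-SVP in the gas phase stands at 22.6 kcal/mol below the complex of the two partners; O7-C9 is 1.43 Å long (bond order 0.92), C5-O3 is 1.42 Å long (0.91). The point at 99% of that stretch is not the path's end: its energy stands 6.6 kcal/mol above the minimum at the product end of the path. The calculation gives a -29.2 kcal/mol reaction energy in electronic energy between the minima at the two ends of the path at B3LYP-D3(BJ)/def2-SVP in the gas phase.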